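On seeing `CC(C)C[C:5]([CH2:4][O:3][CH:8]=[CH2:9])=[CH2:1]` the forecaster thought of an allyl vinyl ether that would rearrange in one pericyclic shift. It pictured the six atoms O3, C4, C5, C1, C9 and C8 in a chair-like ring at the saddle point.

What do the drawn structures say by themselves? In the reactant O3 links the methylene C4 to the vinyl carbon C8. C5 carries the isobutyl group and a terminal methylene, C1. In the product `CC(C)C[C:5](=[CH2:4])[CH2:1][CH2:9][CH:8]=[O:3]` C9 is joined to C1, O3 is the oxygen of an aldehyde, and C4 is a terminal methylene. So C9-C1 forms and O3-C4 breaks. C8-O3 rises to a double bond and so does C4-C5. C9-C8 drops to a single bond, and C5-C1 does likewise.

How high would the barrier be? The forecaster reasoned that the alkyl group on C5 should stabilise the developing alkene of the product, and that this should set the barrier slightly under that of the unsubstituted ether. It expected the effect to be small, since it thought of the isobutyl group as a plain alkyl chain. The forecaster assumed that the termini, which bear no substituent, would meet no extra hindrance in the chair.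

How long would the two bonds be at the saddle point? The forecaster reasoned that the breaking of the bond at oxygen should run ahead of the making of the carbon-carbon bond. It expected a stretched O3-C4 and a still long C9-C1.

Where on the path would the saddle point lie? The forecaster argued that the release of energy should place it before the midpoint, but it judged that the stretch of both bonds would make it central. Central was its guess.

Now the optimised structure. The reacting atoms form a ring of six atoms in a chair, and the saddle point carries a single imaginary frequency of 450i cm-1. In this mode C9-C1 makes up 48% of the stretching of the two forming and breaking bonds in the imaginary mode, and O3-C4 makes up 52% of the stretching of the two forming and breaking bonds in the imaginary mode.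

The forming bond comes next. The saddle point has C9-C1 measuring 2.34 Å at the transition state, against C9-C1 measuring 1.54 Å at the product end of the path. The blind forecast of 2.25 Å for C9-C1 at the transition state came out 0.09 Å too short, which counts as a hit.

Then the breaking bond. The computed geometry shows O3-C4 measuring 1.92 Å, set beside O3-C4 measuring 1.42 Å at the reactant end of the path. For this second distance, the blind forecast of 1.95 Å for O3-C4 at the transition state came out 0.03 Å too long, which counts as a hit.

How far have the bonds come? A word on terms is needed here: by bond order is meant the Wiberg bond order in the IAO basis, by charge the IAO charge, at B3LYP-D3(BJ)/def2-SVP. The calculation finds C9-C1 with a bond order of 0.32 at the transition state and O3-C4 with a bond order of 0.44. Counted as progress, C9-C1 has made 32% of its change in bond order, and O3-C4 has made 53% of its change in bond order. Across the pair, the two forming and breaking bonds have made 43% of their change in bond order on average. On the place of the saddle point along the path, the blind forecast that the transition state would be central holds: this is a central transition state.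

What of the four bonds that only change their order? Around the ring stand C8-O3 with a bond order of 1.39 at the transition state, C4-C5 with a bond order of 1.36 and C9-C8 with a bond order of 1.52. The sixth side of the ring is C5-C1 with a bond order of 1.52.

Does charge move on the oxygen? The scheme puts -0.33 e on O3 at the reactant end of the path and -0.42 e on O3 at the transition state.

Last comes the energy, and with it the convention: the level is ωB97M-V/def2-TZVP//B3LYP-D3(BJ)/def2-SVP in the gas phase and the energies are given in electronic energy, unless something else is named; a barrier is counted from the reactant at its lowest located minimum. Between the two sides lies a -17.6 kcal/mol reaction energy in electronic energy between the separate, relaxed molecules of the two sides at ωB97M-V/def2-TZVP//B3LYP-D3(BJ)/def2-SVP in the gas phase. The climb to the chair comes out as a barrier of 33.5 kcal/mol in electronic energy above the reactant at its lowest located minimum at ωB97M-V/def2-TZVP//B3LYP-D3(BJ)/def2-SVP in the gas phase. The blind forecast of 27.0 kcal/mol for the barrier in electronic energy above the reactant at its lowest located minimum at ωB97M-V/def2-TZVP//B3LYP-D3(BJ)/def2-SVP in the gas phase came out 6.5 kcal/mol too low.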